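`CO[C:2]1=[C:7](O[Si](C)(C)C)[CH2:6][C:5](=O)[O:1][CH2:8]1>>CO[C:2]([C:7](O[Si](C)(C)C)=[CH2:6])=[CH2:8].O=[C:5]=[O:1]`

`CO[C:2]1=[C:7](c2ccncc2)[CH2:6][C:5](=O)[O:1][CH2:8]1>>CO[C:2]([C:7](c1ccncc1)=[CH2:6])=[CH2:8].O=[C:5]=[O:1]`

The two reactions shown share their class: either one, taken from left to right as drawn, is a retro-hetero-Diels-Alder loss of carbon dioxide from a 3,6-dihydro-2-pyranone to a diene.

The single change between the two structures is the group on C7: the trimethylsiloxy member has a trimethylsiloxy group there, bound through its oxygen, and the 4-pyridyl member has a 4-pyridyl ring, bound through a ring carbon. The rest of the drawing is the same in both members. On the left-hand side stands one molecule, a six-membered ring made of O1, C5, C6, C7, C2 and C8. C5 carries the carbonyl oxygen, C2 carries a methoxy group, and C2 and C7 are joined by the ring's double bond. On the right-hand side stand two molecules: carbon dioxide, built from C5, O1 and the carbonyl oxygen, and an open-chain diene with the atoms C6, C7, C2 and C8 in a row. Two bonds of the ring break, C6-C5 and C8-O1, and the ring is gone. O1-C5 rises to a double bond. C6-C7 rises to a double bond, C2-C8 rises to a double bond, and C7-C2 drops to a single bond. The changed group sits on an atom whose bonds change: on the left-hand side C7 is a ring atom, on the right-hand side an inner carbon of the diene. C6, one end of a broken bond, is next to C7; C8, one end of the other broken bond, is two bonds from C7.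

Reaction energies are ranked with their signs, the more negative being the lower, and not ranked at 1.0 kcal/mol or less apart; the four numbers rest on the structures optimised at B3LYP-D3(BJ)/def2-SVP; for both members the reaction energy is taken between the separate, relaxed molecules of the two sides, right-hand side less left-hand side; neither the kind of energy nor the medium changes: each number is an electronic reaction energy in the gas phase.

The trimethylsiloxy member's reaction energy at B3LYP-D3(BJ)/def2-SVP amounts to -2.1 kcal/mol, the 4-pyridyl member's to -0.9 kcal/mol: a difference of 1.2 kcal/mol, and the trimethylsiloxy member lies lower.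

The reaction energies at B3LYP-D3(BJ)/def2-TZVP are -8.6 kcal/mol (the trimethylsiloxy member) and -7.8 kcal/mol (the 4-pyridyl member): too close to call, the difference being 0.8 kcal/mol.

On paper, the 4-pyridyl member's reaction forwards and the trimethylsiloxy member's backwards add up to an exchange, whose energy is the 4-pyridyl member's reaction energy less the trimethylsiloxy member's.

Putting B3LYP-D3(BJ)/def2-TZVP in place of B3LYP-D3(BJ)/def2-SVP shifts the trimethylsiloxy member's reaction energy by -6.5 kcal/mol and the 4-pyridyl member's by -6.9 kcal/mol; the difference between the two changes by 0.4 kcal/mol, from +1.2 kcal/mol to +0.8 kcal/mol.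

In this class, where 387 pairs of 306 reactions are counted, 0.3 kcal/mol is the median size of a difference's change, 6.6 kcal/mol that of a reaction energy's shift; in eight pairs out of ten the change is 0.8 kcal/mol or less; a lower member can be named at B3LYP-D3(BJ)/def2-SVP in 285 pairs: at B3LYP-D3(BJ)/def2-TZVP the same member is lower in 259, the other in none, and the call is too close in 26; this pair is part of that count.

Looking ahead to the next pair of this class, the difference at B3LYP-D3(BJ)/def2-TZVP can be put equal to the one at B3LYP-D3(BJ)/def2-SVP, a rule that is off by 0.8 kcal/mol or less eight times out of ten; the lower member stays the lower in 259 of 285 pairs that can be ranked; single reaction energies are shifted at least twice as much, 6.6 kcal/mol against 0.3 kcal/mol in the median; whether either level is right in itself, these counts do not say.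

In this pair the difference changes by 0.4 kcal/mol, within the rule's 0.8 kcal/mol; the ranking that can be given at B3LYP-D3(BJ)/def2-SVP, with the trimethylsiloxy member lower, is too close to call at B3LYP-D3(BJ)/def2-TZVP.

How often such an estimate holds was counted on some computed cases of the class; for further cases it may hold less often.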